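The question is how high the barrier is for the step `N[OH:6].[H]/N=[CH:7]\N>>[H][H].[H]/N=[C:7](\N)[O:6]N`, and what its transition state looks like.

The forecaster pictured a four-membered ring of C7, H7, H6 and O6 in which two bonds to hydrogen would be redistributed at once. It reasoned that steps of this kind would have no good orbital pathway. It argued that the hydrogen leaving C7 would have to take its electron pair toward H6 while the lone pair of O6 would reach in to C7. The forecaster concluded that the small ring would force poor overlap and that this alone would set the height of the barrier. It then looked for relief in the substituents. The forecaster argued that the two nitrogens on C7 would push electron density onto that carbon, and, mistakenly, that C7 would then accept the incoming oxygen willingly, when such donation in fact makes a carbon less electrophilic. It reasoned that the hydroxyl hydrogen would be somewhat acidic and that the nitrogen next to O6 would help the oxygen as it gave up H6. The forecaster concluded that such polar help would take part of the barrier away and that the cost of the four-membered ring would remain. For the geometry, it expected O6-H6 to be clearly stretched at the transition state. It thought that O6-C7 would still be long there, since carbon bonding to oxygen would trail the hydrogen transfer. The forecaster judged that a late hydrogen transfer and an early carbon-oxygen bond would balance, and that the transition state would be central overall.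

Two names serve from here on: partner A is `[H]/N=[CH:7]\N`, which bears H7 and C7, and partner B is `N[OH:6]`, which bears O6 and H6. In partner A, C7 is joined to H7 and to two nitrogens, one of them by a double bond. In partner B, O6 stands between the nitrogen and H6. The bonds that break are C7-H7 and O6-H6, and the bonds that form are O6-C7 and H6-H7. The product keeps O6 bonded to its nitrogen, and C7 keeps both of its nitrogens.

The calculation takes up these questions in turn, beginning with the shape of the path. Here the path runs in one stage, and the transition state has a single imaginary frequency of 1729i cm-1. Looking at that mode itself, of the stretching of the four forming and breaking bonds in the imaginary mode, H6-H7 makes up 49%, and of the stretching of the four forming and breaking bonds in the imaginary mode, O6-H6 makes up 36%.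

The lengths come next, beginning with the hydroxyl group of partner B, where the optimised structures have O6-H6 measuring 0.97 Å at the reactant end of the path and O6-H6 measuring 1.19 Å at the transition state. The forecast of 1.30 Å for O6-H6 was 0.11 Å too long. At the other side of the ring, the bond between oxygen and carbon shows O6-C7 measuring 1.37 Å at the product end of the path and O6-C7 measuring 1.69 Å at the transition state. The forecast of 1.95 Å for O6-C7 was 0.26 Å too long. The bond that carbon gives up shows C7-H7 measuring 1.10 Å at the reactant end of the path and C7-H7 measuring 1.60 Å at the transition state. The bond between the two departing atoms has H6-H7 measuring 1.07 Å and H6-H7 measuring 0.76 Å at the product end of the path.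

Lengths alone leave open how far each bond has come, and for that a second measure is needed. Here bond orders are Wiberg bond orders in the IAO basis and charges are IAO charges, at B3LYP-D3(BJ)/def2-SVP. In the ring, the bond order of H6-H7 at the transition state, 0.35, is smaller than that of O6-C7, 0.57, and the bond order of C7-H7 at the transition state, 0.33, is smaller than that of O6-H6, 0.44. Of the two bonds that form, H6-H7 has made 35% of its change in bond order at the transition state, and O6-C7 has made 55% of its change in bond order. Of the two bonds that break, C7-H7 has made 64% of its change in bond order, and O6-H6 has made 50% of its change in bond order. By this measure the guess that O6-C7 would trail the hydrogen transfer does not hold, as O6-C7 is well ahead of H6-H7 and behind only C7-H7. At the transition state, C7-H7 is further along than H6-H7. Over the whole ring, the four forming and breaking bonds have made 51% of their change in bond order on average at the transition state. On the look of the saddle region, the blind forecast that the transition state would be central holds: the transition state is central.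

The charges add the movement of electrons. The atom H7 carries 0.15 e on H7 at the reactant end of the path and -0.20 e on H7 at the transition state. The atom H6 carries 0.35 e on H6 at the reactant end of the path and 0.27 e on H6 at the transition state. Between the two molecules, partner A has taken up 0.09 e of charge at the transition state, and partner B has given up 0.09 e of charge at the transition state. Among the frontier orbitals, the gap from the HOMO of partner A to the LUMO of partner B at B3LYP-D3(BJ)/def2-SVP, 8.2 eV, is larger than the gap from the HOMO of partner B to the LUMO of partner A at B3LYP-D3(BJ)/def2-SVP, 7.9 eV.

That leaves the energy of the step. For what follows, energies are given in electronic energy at ωB97M-V/def2-TZVP//B3LYP-D3(BJ)/def2-SVP in the gas phase, unless something else is named, and a barrier is counted from the complex of the two partners. The cost of bending each molecule into its transition-state shape is the natural place to begin, and here the electronic distortion energy of partner B at B3LYP-D3(BJ)/def2-SVP in the gas phase, 24.4 kcal/mol, is smaller than that of partner A, 64.6 kcal/mol. Set against this stands an electronic interaction energy of -18.1 kcal/mol between the two distorted partners at the transition state at B3LYP-D3(BJ)/def2-SVP in the gas phase. For the step as a whole the calculation has a reaction energy of 9.6 kcal/mol in electronic energy between the minima at the two ends of the path at ωB97M-V/def2-TZVP//B3LYP-D3(BJ)/def2-SVP in the gas phase. The height of the pass is the last quantity. In the calculation, the barrier in electronic energy above the complex of the two partners in the gas phase, always with the saddle point and the minima on both sides as optimised at B3LYP-D3(BJ)/def2-SVP, comes to 81.3 kcal/mol at B3LYP-D3(BJ)/def2-SVP, 88.7 kcal/mol at M06-2X/def2-TZVP and 86.9 kcal/mol at ωB97M-V/def2-TZVP. The blind forecast of 74.0 kcal/mol for the barrier in electronic energy above the complex of the two partners at ωB97M-V/def2-TZVP//B3LYP-D3(BJ)/def2-SVP in the gas phase was 12.9 kcal/mol too low.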